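Study notes, one step to keep straight: `C[Si](C)(C)[CH:7]=[N+:3]=[N-:5].C[C:2]#[C:4]c1ncco1>>C[Si](C)(C)[C@@H:7]1[N:3]=[N:5][C:4](c2ncco2)=[C:2]1C`.

On seeing these structures, the forecaster thought that the diazo carbon would be the nucleophilic end of the dipole. Before following that thought further, I want the drawing itself in front of me.

The step drawn here, read from left to right, is a 1,3-dipolar cycloaddition of a diazo compound to an alkyne.

Partner A is `C[Si](C)(C)[CH:7]=[N+:3]=[N-:5]`, which bears N3, N5 and C7, and partner B is `C[C:2]#[C:4]c1ncco1`, which bears C2 and C4. In partner A, C7 carries the trimethylsilyl group and one hydrogen. C7 is joined to N3, and N3 is joined to the terminal nitrogen N5. In partner B, C2 carries a methyl group and C4 carries the oxazole ring. Two bonds form, C7-C2 and N5-C4, and the atoms C7, N3, N5, C4 and C2 close into a five-membered ring. C7-N3 drops to a single bond. C2-C4 is a triple bond in partner B and a double bond in the product. Neither the oxazole ring nor the silyl group is drawn with any change of its own.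

Now the forecaster's route to a barrier. The forecaster judged the alkyne to be only modestly activated. It reasoned that the oxazole ring would be a moderate acceptor and that the methyl group would be a mild donor. The trimethylsilyl group should raise the highest occupied orbital of the dipole and help the nucleophilic attack. The forecaster expected a barrier typical of a concerted cycloaddition that is not strongly polarised.

For the geometry, the forecaster reasoned that the nucleophilic diazo carbon would lead the attack, and it reasoned that the nitrogen-carbon bond would trail the carbon-carbon bond. The forecaster pictured both bonds still well extended at the transition state, with the alkyne only slightly bent. The forecaster concluded that considerable exothermicity would put the transition state early.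

Now the calculation. The setting, unless another is named: enthalpy, B3LYP-D3(BJ)/def2-TZVP//B3LYP-D3(BJ)/def2-SVP, the gas phase, with a barrier measured from the complex of the two partners. The path runs in one stage, and the saddle point carries a single imaginary frequency of 437i cm-1. The overall step comes out with a reaction energy of -42.9 kcal/mol between the minima at the two ends of the path, in enthalpy at B3LYP-D3(BJ)/def2-TZVP//B3LYP-D3(BJ)/def2-SVP in the gas phase. For the climb to the saddle point the calculation gives a barrier of 22.2 kcal/mol above the complex of the two partners, in enthalpy at B3LYP-D3(BJ)/def2-TZVP//B3LYP-D3(BJ)/def2-SVP in the gas phase. The blind forecast of 16.0 kcal/mol for the barrier in enthalpy above the complex of the two partners at B3LYP-D3(BJ)/def2-TZVP//B3LYP-D3(BJ)/def2-SVP in the gas phase turned out 6.2 kcal/mol too low.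

On to the geometry of the saddle point, starting with the carbon-carbon contact. The optimised structure has C7-C2 measuring 2.18 Å at the transition state. The forecast of 2.20 Å for C7-C2 turned out 0.02 Å too long, which counts as a hit.

The nitrogen-carbon contact comes next, with N5-C4 measuring 2.36 Å. The forecast of 2.55 Å for N5-C4 turned out 0.19 Å too long. The path finishes with C7-C2 measuring 1.47 Å at the product end of the path and N5-C4 measuring 1.40 Å.

What about the orbitals of the separate partners? Partner A has the HOMO of partner A at -5.9 eV at B3LYP-D3(BJ)/def2-SVP and the LUMO of partner A at -1.1 eV at B3LYP-D3(BJ)/def2-SVP. Partner B has the HOMO of partner B at -6.4 eV at B3LYP-D3(BJ)/def2-SVP and the LUMO of partner B at -1.0 eV at B3LYP-D3(BJ)/def2-SVP. Across the pair, the gap from the HOMO of partner A to the LUMO of partner B at B3LYP-D3(BJ)/def2-SVP, 4.9 eV, is smaller than the gap from the HOMO of partner B to the LUMO of partner A at B3LYP-D3(BJ)/def2-SVP, 5.4 eV.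

Then the electrons at the saddle point. The bond orders are of Wiberg's kind, in the IAO basis and the charges are IAO charges, at B3LYP-D3(BJ)/def2-SVP. The two forming bonds stand at a C7-C2 bond order of 0.35 at the transition state and an N5-C4 bond order of 0.23. Among the bonds present in the partners, the saddle point has a C7-N3 bond order of 1.31, a C2-C4 bond order of 2.39 and an N3-N5 bond order of 2.29. Charge has moved between the molecules as well: partner A has given up 0.16 e of charge at the transition state, and partner B has taken up 0.16 e of charge at the transition state.

The motion over the saddle point is worth a line too: of the stretching of the two forming bonds in the imaginary mode, C7-C2 makes up 66%. Along the path C7-C2 changes before N5-C4. Bond by bond, C7-C2 has covered 32% of the way to its product bond order at the transition state, and N5-C4 has covered 20% of the way to its product bond order.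

How far along the path does the saddle point stand overall? On average the two forming bonds stand at 26% of their change in bond order. The blind forecast that the transition state would be early holds: the transition state is early. With the geometries unchanged, a better level, ωB97M-V/def2-TZVP, gives this step a reaction energy of -51.7 kcal/mol in enthalpy.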